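Notes to self on the oxygen transfer from a perbenzoic acid to an alkene, one group swapped. Start with the drawing. The methyl member is `C/[CH:3]=[CH:6]/C.Fc1c(F)c(F)c([C:1](=[O:9])[O:8][OH:10])c(F)c1F>>C[C@@H:3]1[C@@H:6](C)[O:10]1.Fc1c(F)c(F)c([C:1]([OH:9])=[O:8])c(F)c1F`. Its alkene `C/[CH:3]=[CH:6]/C` has C3 and C6 each carrying one methyl group and one hydrogen. The other member uses `C/[CH:3]=[CH:6]/OC(F)(F)F` with the same acid, `[O:9]=[C:1]([O:8][OH:10])c1c(F)c(F)c(F)c(F)c1F`. C3 keeps its methyl group, and C6 now carries a trifluoromethoxy group through its ether oxygen. The swap therefore sits directly on an atom that takes part in the reaction. In both members C3-O10 and C6-O10 form, H10-O9 forms, and O10-H10 and O10-O8 break.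

The forecaster reasoned that the alkene would act as the nucleophile, so the barrier should depend on how electron-rich the double bond would be. It reasoned that two alkyl groups would leave the methyl alkene comfortably electron-rich. The forecaster argued that the trifluoromethyl group would drain the lone pair of the ether oxygen, and that the fluorines would pull density from C6. The forecaster expected a deactivating group overall and a less nucleophilic double bond. The forecaster expected the methyl member to have the lower barrier and guessed a size for the gap.

Unless something else is named, an energy here is an electronic energy at ωB97M-V/def2-TZVP on geometries from B3LYP-D3(BJ)/def2-SVP in the gas phase and a barrier is counted from the separated molecules. The blind forecast that the methyl member would have the lower barrier holds: the barrier in electronic energy above the separated molecules at ωB97M-V/def2-TZVP//B3LYP-D3(BJ)/def2-SVP in the gas phase for the trifluoromethoxy member, 23.0 kcal/mol, is higher than that for the methyl member, 17.0 kcal/mol. On the size of the gap, the blind forecast of 2.5 kcal/mol for the gap by which the methyl member would lie below the other, both barriers taken in electronic energy above the separated molecules at ωB97M-V/def2-TZVP//B3LYP-D3(BJ)/def2-SVP in the gas phase, came out 3.5 kcal/mol too small. In the calculation, for the swap on C6, the barrier in electronic energy above the separated molecules at ωB97M-V/def2-TZVP//B3LYP-D3(BJ)/def2-SVP in the gas phase of the trifluoromethoxy member lies 6.0 kcal/mol above that of the methyl member.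

Now the transition states, bond by bond. By bond order is meant the Wiberg bond order in the IAO basis, at B3LYP-D3(BJ)/def2-SVP. The transition state is early in both members. The swap sits on C6, and the other alkene carbon is C3. Begin with these two carbons: at the transition state of the methyl member, C3-O10 and C6-O10 are about equally far along. Across the pair, the bond at C3 comes out like so: the share of its change in bond order that C3-O10 has made at the transition state of the trifluoromethoxy member, 39%, is larger than that at the transition state of the methyl member, 28%. On the changed carbon itself, at the transition state of the trifluoromethoxy member, O10-O8 is further along than C6-O10.

Then the peroxide bond: at the transition state of the methyl member, O10-O8 is further along than O10-H10. For H10, at the transition state of the trifluoromethoxy member, H10-O9 and O10-H10 are about equally far along. The two members are about the same in the mean share of their change in bond order that the several forming and breaking bonds have made, the share of its change in bond order that C6-O10 has made, the share of its change in bond order that H10-O9 has made, the share of its change in bond order that O10-H10 has made, the share of its change in bond order that O10-O8 has made and the synchronicity, all at the transition state.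

As for the end of the step, the reaction energy in electronic energy between the separate, relaxed molecules of the two sides at ωB97M-V/def2-TZVP//B3LYP-D3(BJ)/def2-SVP in the gas phase for the methyl member, -53.7 kcal/mol, is higher than that for the trifluoromethoxy member, -55.4 kcal/mol.

Does the share at C3-O10 go along with the barrier here?

In this pair the lower barrier in electronic energy above the separated molecules at ωB97M-V/def2-TZVP//B3LYP-D3(BJ)/def2-SVP in the gas phase goes with the smaller share of its change in bond order that C3-O10 has made at the transition state.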